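Question: how does the allyl cyanate `[CH2:6]=[CH:5][C@H:3]([O:1][C:7]#[N:8])c1ccc(Br)cc1` pass into the isocyanate `O=C=NC/C=C\c1ccc(Br)cc1`, how high is the barrier, and what does the transition state look like?

The forecaster thought at once of a single pericyclic shift with no intermediate. As drawn, O1 is bonded to C3, the carbon that also carries the bromophenyl ring and the vinyl group made of C5 and C6. O1 further carries the cyano group made of C7 and N8. On the product side N8 is bonded to C6, the double bond lies between C3 and C5, and the chain of N8, C7 and O1 is an isocyanate, in which O1-C7 has risen from a single to a double bond and C7-N8 has dropped from a triple to a double bond. The bond O1-C3 breaks and the bond N8-C6 forms, and the six reacting atoms close a ring of six at the transition state.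

The forecaster reasoned that the breaking bond is benzylic, so that positive charge growing on C3 would be spread into the aryl ring. It reasoned further that the new double bond of the product would be conjugated with that ring, and that this should make the step strongly exothermic and should bring the barrier down. The bromine was thought to be remote and to change little. The forecaster judged the change from cyanate to isocyanate to be downhill by itself. The cis alkene of the product was expected to cost something at the transition state, though the forecaster thought that cost would stay below the benzylic help. From all this it expected a rather low barrier. For the geometry, the forecaster pictured the carbon-oxygen bond as well stretched, while the new nitrogen-carbon bond should still be long. It argued that the nitrogen of a linear cyanate would be a soft and weak nucleophile. The forecaster reasoned that breaking would be further on than making, and that the exothermicity would pull the saddle toward the reactant side. The forecaster concluded that the transition state would be central.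

Now to the calculation, geometry first. The optimised saddle point has O1-C3 at 2.05 Å at the transition state, against O1-C3 at 1.49 Å at the reactant end of the path. The blind forecast of 1.95 Å for O1-C3 at the transition state was 0.10 Å too short, which counts as a hit. The nitrogen end comes next: the same structure shows N8-C6 at 2.58 Å, and the finished bond has N8-C6 at 1.44 Å at the product end of the path. On this contact, the blind forecast of 2.25 Å for N8-C6 at the transition state was 0.33 Å too short.

For the energy a convention is needed: energies are given in electronic energy at ωB97M-V/def2-TZVP//B3LYP-D3(BJ)/def2-SVP in the gas phase, unless something else is named, and a barrier is counted from the reactant at its lowest located minimum. With several functionals, on the geometries optimised at B3LYP-D3(BJ)/def2-SVP, the saddle point's and those of the minima on both sides, the barrier in electronic energy above the reactant at its lowest located minimum in the gas phase comes to 11.8 kcal/mol at B3LYP-D3(BJ)/def2-SVP, 10.4 kcal/mol at B3LYP-D3(BJ)/6-31G(d), 15.5 kcal/mol at PBE0-D3(BJ)/def2-SVP, 17.3 kcal/mol at ωB97X-D/def2-TZVP and 18.1 kcal/mol at ωB97M-V/def2-TZVP. The blind forecast of 21.0 kcal/mol for the barrier in electronic energy above the reactant at its lowest located minimum at ωB97M-V/def2-TZVP//B3LYP-D3(BJ)/def2-SVP in the gas phase was 2.9 kcal/mol too high.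

What remains is how far the bonds have come. Here the bond orders are of Wiberg's kind, in the IAO basis and the charges are IAO charges, at B3LYP-D3(BJ)/def2-SVP. In the computed bond orders, O1-C3 stands at 60% of its change in bond order at the transition state, and N8-C6 stands at 13% of its change in bond order. Across the pair, the two forming and breaking bonds have made 37% of their change in bond order on average. As for the position of the saddle point on the path, the blind forecast that the transition state would be central does not hold: the saddle point is early.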